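Start with the groups on and next to the reacting atoms in this step: `C/[N:5]=[N+:7](\C)[N-:9]C(=O)C(F)(F)F.C1[CH:3]=[CH:8]1>>C[N:5]1[N:7](C)[N:9](C(=O)C(F)(F)F)[C@@H:8]2C[C@H:3]12`. The step drawn here, read from left to right, is a 1,3-dipolar cycloaddition of an azimine to an alkene.

Take the azimine, `C/[N:5]=[N+:7](\C)[N-:9]C(=O)C(F)(F)F`, and walk along its chain of three nitrogens. What sits at each position? N5, at one end, carries a methyl group and is joined to N7 by a double bond. N7, the middle atom, carries the second methyl group and the formal positive charge. N9, at the other end, carries the formal negative charge and a trifluoroacetyl group, bound through its carbonyl carbon. One end of the chain therefore bears a methyl group, and the other an acyl group.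

And the partner? `[CH:8]1=[CH:3]C1` is cyclopropene, a three-membered ring of C3, C8 and one methylene carbon. C3 and C8 are joined by the double bond, each bears one hydrogen, and the methylene carbon is bonded to both. Neither alkene carbon carries a substituent outside the ring.

Which bonds must change? N5-C3 forms, and N9-C8 forms: two new bonds, one from each end of the nitrogen chain to one alkene carbon. N5-N7 drops to a single bond, and C3-C8 drops to a single bond.

What is new in the product? `C[N:5]1[C@H:3]2C[C@H:8]2[N:9](C(=O)C(F)(F)F)[N:7]1C` has a five-membered ring of N5, N7, N9, C8 and C3, fused to the three-membered ring at C3 and C8. Each of the three nitrogens is now neutral, with three single bonds. C3 and C8 each bear a nitrogen and keep their hydrogen.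

Both barriers are electronic energies in the gas phase, counted from the complex of the two partners, on geometries from B3LYP-D3(BJ)/def2-SVP. A complex of the two molecules lies 7.3 kcal/mol below them at B3LYP-D3(BJ)/def2-SVP, and the saddle point 2.7 kcal/mol below them: counted from the separated molecules the barrier would be negative, so the barriers here count from the complex. One caution: in a basis of this size each partner borrows the other's basis functions once the two are close, which lowers the complex and the transition state by a few kcal/mol against the separated molecules (basis-set superposition). +2.8 kcal/mol: by so much this step's barrier moves from B3LYP-D3(BJ)/def2-SVP, 4.6 kcal/mol, to B3LYP-D3(BJ)/def2-TZVP, 7.4 kcal/mol. Its class, 186 steps computed alike, has a median of +2.9 kcal/mol for that change, with eight of ten from +2.0 kcal/mol to +3.9 kcal/mol: this step lies inside that span. Add the class's median to a barrier at B3LYP-D3(BJ)/def2-SVP: in eight of ten or more of these steps the sum lay within 1.0 kcal/mol of the barrier at B3LYP-D3(BJ)/def2-TZVP; on a next step of the class allow for as much. On this step itself 4.6 kcal/mol with the median added gives 7.5 kcal/mol, 0.1 kcal/mol from the 7.4 kcal/mol at B3LYP-D3(BJ)/def2-TZVP: within that allowance; without the median added the miss is 2.8 kcal/mol; this step is one of the 186 steps counted.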